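The forecaster saw the drawn structures, the bonds that change, the level, the medium and the question, and it saw no number of the calculation. The reaction as drawn is `C[C:2](=O)[N:1](C)/[CH:5]=[C:9](\C)N>>C[C:2](=O)[C:9](C)(N)/[CH:5]=[N:1]\C`. On the left, N1 carries a methyl group, the acetyl group through its carbonyl carbon C2, and the vinyl carbon C5. C5 bears one hydrogen and is double-bonded to C9, and C9 carries a methyl group and an amino group. On the right, C9 has four single bonds, to its methyl group, its amino group, C5 and C2. C2 keeps its oxygen and its methyl group as a ketone. C5 is double-bonded to N1, and N1 keeps its methyl group as an imine nitrogen. Both drawn molecules are open chains, with no ring on either side. C2-C9 forms and N1-C2 breaks. N1-C5 rises to a double bond and C9-C5 drops to a single bond. The acetyl group therefore passes from N1 to C9, with C5 between them.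

From these structures the forecaster reasoned that both bonds would be in play at once. It pictured a four-centre arrangement of N1, C5, C9 and C2, with C2 held above the middle of the enamine unit. The forecaster judged such a four-centre shift to be costly. It argued that the amide link between N1 and the carbonyl group would be sacrificed and that the enamine conjugation would be broken. It reasoned that the ring would force C2 into a tight, nearly square geometry with poor overlap toward both ends. The forecaster thought the amino group on C9 would help somewhat, since it mistakenly took that group to make C9 strongly nucleophilic, whereas an amino group makes the far alkene carbon, here C5, nucleophilic. It judged the methyl groups on N1 and C2 to be spectators. The forecaster expected a barrier above those of ordinary pericyclic shifts and below the cost of homolytic cleavage. It argued that the forming and breaking bonds would be of comparable strength and that both would be partial in a tight ring. It expected the two partial bonds to be nearly equal in length. It expected N1-C2 to be slightly shorter than C2-C9 since nitrogen was the smaller atom. The forecaster concluded that the transition state would be central.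

With the structures optimised, the bond that must break comes up for inspection. The reactant has N1-C2 measuring 1.38 Å at the reactant end of the path, and the saddle point has N1-C2 measuring 2.34 Å at the transition state. The forecast of 1.95 Å for N1-C2 was 0.39 Å too short. On the new bond, the product has C2-C9 measuring 1.55 Å at the product end of the path, and the saddle point has C2-C9 measuring 2.23 Å at the transition state. The forecast of 2.05 Å for C2-C9 was 0.18 Å too short.

For what comes next, the charges are IAO charges and the bond orders are of Wiberg's kind, in the IAO basis, at B3LYP-D3(BJ)/def2-SVP. At N1, the calculation sets a charge of -0.18 e on N1 at the reactant end of the path beside a charge of -0.41 e on N1 at the transition state. At the acyl carbon, it sets a charge of 0.42 e on C2 at the reactant end of the path beside a charge of 0.34 e on C2 at the transition state. Inside the ring, the saddle point shows C2-C9 with a bond order of 0.23 and N1-C2 with a bond order of 0.19. The remaining two bonds of the ring appear as N1-C5 with a bond order of 1.27 and C9-C5 with a bond order of 1.05. C2-C9 has made 24% of its change in bond order, and N1-C2 has made 85% of its change in bond order. On average the two forming and breaking bonds stand at 54% of their change in bond order, with a synchronicity of 0.44 at the transition state. N1-C2 is further along than C2-C9 at the transition state. As for the position of the saddle point along the path, the blind forecast that the transition state would be central holds: the transition state is central.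

The remaining question is how high the saddle point lies. Energies are given in electronic energy at ωB97M-V/def2-TZVP//B3LYP-D3(BJ)/def2-SVP in the gas phase, unless something else is named, and a barrier is counted from the minimum at the reactant end of the path. The step as a whole carries a reaction energy of 17.8 kcal/mol in electronic energy between the minima at the two ends of the path at ωB97M-V/def2-TZVP//B3LYP-D3(BJ)/def2-SVP in the gas phase. With the saddle point and the minima on both sides kept as optimised at B3LYP-D3(BJ)/def2-SVP, the barrier in electronic energy above the minimum at the reactant end of the path in the gas phase comes to 71.9 kcal/mol at B3LYP-D3(BJ)/def2-SVP, 76.5 kcal/mol at M06-2X/def2-TZVP and 76.7 kcal/mol at ωB97M-V/def2-TZVP. The blind forecast of 37.0 kcal/mol for the barrier in electronic energy above the minimum at the reactant end of the path at ωB97M-V/def2-TZVP//B3LYP-D3(BJ)/def2-SVP in the gas phase was 39.7 kcal/mol too low.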